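`c1ccc([C:9]#[N+:1][N-:6][C:4](c2cccnc2)=[CH2:2])cc1>>c1ccc([C:9]2=[N:1][N:6]=[C:4](c3cccnc3)[CH2:2]2)cc1`

`CO[C:4](=[CH2:2])[N-:6][N+:1]#[C:9]c1ccccc1>>CO[C:4]1=[N:6][N:1]=[C:9](c2ccccc2)[CH2:2]1`

Each of the two reactions drawn here, read from left to right, is a 1,5-electrocyclisation of an N-vinyl nitrile imine.

What stays the same in both reactions is the reacting chain and the phenyl ring on C9. In the 3-pyridyl member and the methoxy member alike, the starting molecule is an open chain of five atoms. The methylene end C2 is doubly bonded to C4; then comes N6, with the formal negative charge; then N1, with the formal positive charge; then C9, triply bonded to N1. The bond that forms is C9-C2, and it joins the two ends of the chain. As drawn, no bond breaks. The bonds in between are redrawn: C9-N1 drops from a triple to a double bond, C4-C2 drops to a single bond, and N6-C4 rises to a double bond. The formal charges on N1 and N6 are gone in the product.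

Each product is a neutral five-membered ring with two adjacent nitrogens and one methylene carbon. That methylene carbon, C2, stands between C9 with its phenyl ring and C4 with the group that varies.

The one group changed sits on C4. In the 3-pyridyl member it is a pyridine ring, joined to C4 by a ring carbon, with one ring carbon between that carbon and the ring nitrogen. In the methoxy member it is an oxygen on C4 that bears a methyl group. C4 itself gains no new bond, but both of its chain bonds change order, and it stands next to C2, one end of the new bond.

A barrier means, for both members, the height above the reactant at its lowest located minimum; no lower barrier is named where the two lie within 1.0 kcal/mol; one set of geometries, from B3LYP-D3(BJ)/def2-SVP, serves both kinds of energy, and the harmonic frequencies come from there too; all barriers here come from one level, B3LYP-D3(BJ)/def2-SVP, in the gas phase; the free energies are for 298.15 K, each molecule taken as an ideal gas at 1 atm.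

In electronic energy, the 3-pyridyl member has a barrier of 16.0 kcal/mol and the methoxy member one of 13.4 kcal/mol; the gap is 2.6 kcal/mol, and the lower barrier is the methoxy member's.

In free energy the barrier is 17.1 kcal/mol for the 3-pyridyl member and 15.0 kcal/mol for the methoxy member: the two lie 2.1 kcal/mol apart, and the methoxy member has the lower barrier.

Going from electronic energy to free energy, the barrier of the 3-pyridyl member moves by +1.1 kcal/mol, that of the methoxy member by +1.6 kcal/mol; taken as the methoxy member's barrier less the 3-pyridyl member's, the gap is -2.6 kcal/mol in electronic energy and -2.1 kcal/mol in free energy, a move of 0.5 kcal/mol.

Across 86 counted pairs of 59 reactions in this class, 0.7 kcal/mol is the median size of a barrier's move and 0.4 kcal/mol that of a gap's; eight of ten gaps move by 0.6 kcal/mol or less; counted over the 41 pairs whose gap is called in electronic energy: the same order in free energy in 30, the other order in none, too close to call in 11; the count holds this pair too.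

With a further pair of the class in view, the gap in electronic energy carries over to free energy as it is, within 0.6 kcal/mol in eight cases of ten; against a gap's 0.4 kcal/mol, a barrier's own median move is 0.7 kcal/mol: more, but not twice as much; these numbers are on the change of the kind of energy alone, not on how true the harmonic treatment is.

This pair's own move of the gap, 0.5 kcal/mol, lies within the 0.6 kcal/mol of eight in ten; the pair's order holds: the methoxy member has the lower barrier in electronic energy and in free energy.

How often such an estimate holds was counted on some computed cases of the class; for further cases it may hold less often.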